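In the ketone `N#Cc1ccc([C:6](C2CC2)=[O:9])cc1`, the carbonyl carbon C6 carries a cyclopropyl ring and a benzene ring, and that benzene ring has a cyano group para to C6. The oxygen O9 is doubly bonded to C6 and bears no hydrogen. In `[BH3-:4][NH3+:7]`, boron B4 and nitrogen N7 are joined by a single bond. B4 carries three hydrogens and a formal negative charge, while N7 carries three hydrogens and a formal positive charge. As drawn, the whole step is `[BH3-:4][NH3+:7].N#Cc1ccc([C:6](C2CC2)=[O:9])cc1>>[BH2:4][NH2:7].N#Cc1ccc([C@@H:6](C2CC2)[OH:9])cc1`. The step drawn here, read from left to right, is a transfer of two hydrogens from an amine borane to a carbonyl group.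

The step moves one hydrogen from each heavy atom of the amine borane: H4 from B4 and H7 from N7. The two other hydrogens on B4 and the two other hydrogens on N7 stay where they are. Two bonds break and two form. The B4-H4 bond breaks, and H4 forms a new bond to the carbonyl carbon, H4-C6. The H7-N7 bond breaks, and H7 forms a new bond to the carbonyl oxygen, H7-O9. The C6-O9 bond drops to a single bond. The cyclopropyl ring, the benzene ring and the cyano group keep their bonds as drawn. In the alcohol `N#Cc1ccc([C@H:6]([OH:9])C2CC2)cc1`, C6 now bears the former H4 and a hydroxyl group and is a stereocentre drawn with one configuration. In `[BH2:4][NH2:7]`, B4 and N7 each bear two hydrogens, and neither has a formal charge.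

Both barriers are electronic energies in the gas phase, counted from the separated molecules, on geometries from B3LYP-D3(BJ)/def2-SVP. From M06-2X/def2-TZVP to ωB97M-V/def2-TZVP this step's barrier goes from 5.5 kcal/mol to 7.3 kcal/mol: by +1.8 kcal/mol. The 41 steps of its class computed alike show +2.1 kcal/mol in the median for that change, eight of ten between +1.7 kcal/mol and +2.3 kcal/mol: this step lies inside that span. For a next step of this class computed alike: add the class's median to the barrier at M06-2X/def2-TZVP and allow for 0.4 kcal/mol: in eight of ten or more of these steps the sum lay that near the barrier at ωB97M-V/def2-TZVP. For this step too the sum came within the allowance: 7.6 kcal/mol, 0.3 kcal/mol from its barrier at ωB97M-V/def2-TZVP; taken as it is, the barrier at M06-2X/def2-TZVP misses that at ωB97M-V/def2-TZVP by 1.8 kcal/mol; this step is one of the 41 steps counted.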